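The ring of atoms in which the bonds change has five members, and the reaction as drawn shows them: `CC(=O)[C:3](C)=[N+:2]=[N-:5].COC(=O)C[C:4]#[C:6]C>>COC(=O)C[C:4]1=[C:6](C)[N:5]=[N:2][C@:3]1(C)C(C)=O`. C3, N2 and N5 belong to `CC(=O)C(C)=[N+]=[N-]`; C4 and C6 belong to `CC#CCC(=O)OC`.

Which bonds must change? Two bonds form, C3-C4 and N5-C6. C3-N2 drops to a single bond, and C4-C6, drawn triple on the left, is drawn double on the right. The step drawn here, read from left to right, is a 1,3-dipolar cycloaddition of a diazo compound to an alkyne.

What shape does the saddle point take? In the calculation the transition state is s-trans, with the oxygen of the non-reacting carbonyl group on C3 on the side of its bond to C3 away from the double bond C3-N2.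

How high does that saddle point stand, and how many numbers can be quoted for this one structure? A height needs a stated convention. Energies are given in electronic energy at ωB97M-V/def2-TZVP//B3LYP-D3(BJ)/def2-SVP in the gas phase and a barrier is counted from the separated molecules, unless something else is named. On that convention the step has a barrier that comes to 15.7 kcal/mol above the separated molecules, in electronic energy at ωB97M-V/def2-TZVP//B3LYP-D3(BJ)/def2-SVP in the gas phase.

What does the zero-point energy do to this height? Its inclusion leaves the step with a barrier that comes to 17.0 kcal/mol above the separated molecules, in electronic energy with zero-point energy at ωB97M-V/def2-TZVP//B3LYP-D3(BJ)/def2-SVP in the gas phase. Going from electronic energy to electronic energy with zero-point energy at B3LYP-D3(BJ)/def2-SVP in the gas phase raises the barrier, counted from the separated molecules, by 1.3 kcal/mol.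

And the enthalpy? The same saddle point now stands at a barrier that comes to 16.2 kcal/mol above the separated molecules, in enthalpy at ωB97M-V/def2-TZVP//B3LYP-D3(BJ)/def2-SVP in the gas phase. Going from electronic energy to enthalpy at B3LYP-D3(BJ)/def2-SVP in the gas phase moves the barrier, counted from the separated molecules, by 0.5 kcal/mol: the two values count as about the same.

What happens on the move to free energy? That quantity of activation is the difference between the saddle point and the starting molecules, and it is the one that enters a rate expression. The harmonic treatment gives the step a barrier that comes to 32.3 kcal/mol above the separated molecules, in free energy (harmonic, 1 atm) at ωB97M-V/def2-TZVP//B3LYP-D3(BJ)/def2-SVP in the gas phase. Going from electronic energy to free energy (harmonic, 1 atm) at B3LYP-D3(BJ)/def2-SVP in the gas phase raises the barrier, counted from the separated molecules, by 16.6 kcal/mol.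

How much turns on the treatment of the low modes? With the low modes after Grimme, the step has a barrier that comes to 31.9 kcal/mol above the separated molecules, in free energy (low modes after Grimme, 1 atm) at ωB97M-V/def2-TZVP//B3LYP-D3(BJ)/def2-SVP in the gas phase. Going from electronic energy to free energy (low modes after Grimme, 1 atm) at B3LYP-D3(BJ)/def2-SVP in the gas phase raises the barrier, counted from the separated molecules, by 16.2 kcal/mol.

What remains is the standard state, which both treatments must name. In the harmonic treatment the step has a barrier that comes to 30.4 kcal/mol above the separated molecules, in free energy (harmonic, 1 M) at ωB97M-V/def2-TZVP//B3LYP-D3(BJ)/def2-SVP in the gas phase. With the low modes after Grimme the same step has a barrier that comes to 30.1 kcal/mol above the separated molecules, in free energy (low modes after Grimme, 1 M) at ωB97M-V/def2-TZVP//B3LYP-D3(BJ)/def2-SVP in the gas phase.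

Where does the step lead? It ends at `COC(=O)C[C:4]1=[C:6](C)[N:5]=[N:2][C@:3]1(C)C(C)=O`, in which C3-C4 and N5-C6 both stand in a ring of five atoms. The step has a reaction energy that comes to -37.4 kcal/mol between the minima at the two ends of the path, in electronic energy at B3LYP-D3(BJ)/def2-SVP in the gas phase. The path has a reaction energy that comes to -44.2 kcal/mol between the minima at the two ends of the path, in electronic energy at ωB97M-V/def2-TZVP//B3LYP-D3(BJ)/def2-SVP in the gas phase.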